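The bonds to be made and broken stand in `C[C:2](=O)[N:8](C)/[C:4](C)=[N:9]/c1ccc(C#N)cc1>>C[C:2](=O)[N:9](c1ccc(C#N)cc1)/[C:4](C)=[N:8]/C`: C2-N9 forms and C2-N8 breaks.

The step drawn here, read from left to right, is a 1,3-shift of an acyl group between the two nitrogens of an amidine.

What does the reactant hold? Its amidine core is the chain N8-C4-N9. C4 bears a methyl group, has a single bond to N8 and has a double bond to N9. N8 has three neighbours as drawn: a methyl group, C4 and the acyl carbon C2. N9 has two neighbours: C4 and a benzene ring. That ring carries a cyano group at the position opposite its bond to N9.

What sits at the carbon that changes partners? C2 bears a methyl group and a carbonyl oxygen, which makes the group an acetyl group. Both substituents stay on C2 on each side of the arrow. The one change at C2 is its nitrogen partner: N8 on the left, N9 on the right.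

What do the two nitrogens carry through the step? N8 keeps its methyl group and N9 keeps its aryl ring. The two substituents therefore mark which nitrogen is which on both sides of the drawing.

Which further bonds change? Both lie in the amidine core: N8-C4 rises to a double bond and C4-N9 drops to a single bond. C4 keeps its methyl group and stays bonded to both nitrogens. The cyano group and the benzene ring appear unchanged on the two sides.

What is new in the product `C/[N:8]=[C:4](\C)[N:9]([C:2](C)=O)c1ccc(C#N)cc1`? The new sigma bond is C2-N9, and the new double bond is N8-C4. N9 now bears the acetyl group, C4 and the aryl ring, while N8 bears the methyl group and its double bond to C4.

B3LYP-D3(BJ)/def2-SVP for energies, geometries and harmonic frequencies alike, an ideal gas at 298.15 K and 1 atm; in this class one molecule passes through the saddle point, and barriers count from the reactant at its lowest located minimum.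

From electronic to Gibbs free energy a barrier adds three changes: zero-point energy, thermal enthalpy, and entropy times minus the temperature.

In electronic energy 30.4 kcal/mol, in free energy 29.1 kcal/mol: this reaction's correction comes to -1.3 kcal/mol.

Over 59 counted reactions of the class: a median of -1.3 kcal/mol, -2.1 kcal/mol to -0.5 kcal/mol for four in five; here it lies inside that range.

What to try on a further reaction of the class: take off 1.3 kcal/mol, allow a margin of 0.8 kcal/mol; at least four cases in five stayed inside that.

For this reaction the median correction gives 29.1 kcal/mol, the computed barrier 29.1 kcal/mol: a gap of 0.0 kcal/mol, inside the margin.

How often such an estimate holds was counted on some computed cases of the class; for further cases it may hold less often.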